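`[CH:6]#[N+:4][CH2-:2].COC(=O)O[CH:5]=[CH2:9]>>COC(=O)O[C@@H:5]1[CH:6]=[N:4][CH2:2][CH2:9]1`

`[CH:6]#[N+:4][CH2-:2].N#CC[CH:5]=[CH2:9]>>N#CC[C@H:5]1[CH:6]=[N:4][CH2:2][CH2:9]1`

The two reactions drawn here belong to one class: read from left to right, each is a 1,3-dipolar cycloaddition of a nitrile ylide to an alkene.

Same in both: the nitrile ylide, a three-atom chain running from C6 through N4 to C2, with the positive charge on N4 and the negative charge on C2. Also the same: an alkene with its double bond between C5 and C9, where C9 is a bare methylene end. The bond changes are shared too. C6-C5 forms, C2-C9 forms, and the C5-C9 double bond drops to a single bond. No bond breaks as drawn; the ylide's carbon-nitrogen triple bond is drawn as a double bond in the product.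

The one thing changed is the group on C5, which sits directly on a reacting atom, one end of the new C6-C5 bond. In the methoxycarbonyloxy member, C5 carries an oxygen, and that oxygen leads to a carbonyl carbon bearing a methoxy group. In the cyanomethyl member, C5 carries a methylene, and that methylene bears a cyano group.

Each product is a five-membered ring of C5, C6, N4, C2 and C9: a cyclic imine with its carbon-nitrogen double bond between C6 and N4, methylenes at C2 and C9, and the group still on C5.

The energies in both media rest on the geometries optimised in the gas phase; the zero of both barriers is the separated molecules; no lower barrier is named where the two lie within 1.0 kcal/mol; all barriers here are electronic energies from one level, B3LYP-D3(BJ)/def2-SVP.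

The barriers in the gas phase are 4.6 kcal/mol for the methoxycarbonyloxy member and 2.4 kcal/mol for the cyanomethyl member; the gap is 2.2 kcal/mol, and the lower barrier is the cyanomethyl member's.

In a conductor-like polarizable continuum model of toluene, the methoxycarbonyloxy member has a barrier of 5.5 kcal/mol and the cyanomethyl member one of 4.0 kcal/mol; the gap is 1.5 kcal/mol, and the lower barrier is the cyanomethyl member's.

Set against the gas phase, the conductor-like model of toluene moves the methoxycarbonyloxy member's barrier by +0.9 kcal/mol and the cyanomethyl member's by +1.6 kcal/mol; the gap between the two, counted as the cyanomethyl member's barrier less the methoxycarbonyloxy member's, changes from -2.2 kcal/mol to -1.5 kcal/mol, by 0.7 kcal/mol.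

For the 84 pairs counted in this class, which 96 reactions make up, a gap moves by 0.3 kcal/mol in the median where a barrier moves by 1.1 kcal/mol (sizes alone), and by 0.5 kcal/mol or less in eight pairs of ten; 57 of the pairs have a gap that is called in the gas phase: in the conductor-like model of toluene the order is kept in 55 of these, turned round in none and too close to call in 2; the class's count takes in this pair too.

With a further pair of the class in view, the estimate of the gap in the conductor-like model of toluene is the gap in the gas phase, to within 0.5 kcal/mol in eight cases of ten; a single barrier is another matter: its median move, 1.1 kcal/mol, is at least twice the gap's, 0.3 kcal/mol; the 0.5 kcal/mol comes from the spread of the gaps' moves and says nothing of the error of the continuum model.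

Worked on this pair: a move of 0.7 kcal/mol, beyond the allowance of 0.5 kcal/mol; the cyanomethyl member has the lower barrier in the gas phase and in the conductor-like model of toluene alike: the order holds.

How often such an estimate holds was counted on some computed cases of the class; for further cases it may hold less often.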